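Which bonds have to be made and which broken in `C[Si](C)(C)O[C@H:9]1[C:7](C)=[CH:1][C:6]1=O>>C[Si](C)(C)O/[CH:9]=[C:7](\C)[CH:1]=[C:6]=O`? By the atom labels, C6-C9 breaks, and no new bond forms between atoms that were apart. As drawn, from left to right, this step is an electrocyclic ring opening of a cyclobutenone to a vinylketene. The reactant is a four-membered ring. C9 carries a hydrogen and the trimethylsilyloxy group, C7 carries a methyl group, and C6 carries the carbonyl oxygen. Setting the two drawings against each other, C1-C7 drops to a single bond, while C7-C9 and C6-C1 each rise to a double bond.

That is only bookkeeping between the two ends, and it says nothing about the path between them. Throughout, by bond order is meant the Wiberg bond order in the IAO basis, by charge the IAO charge, at B3LYP-D3(BJ)/def2-SVP. What has to be known next? How far apart are C6 and C9 at the saddle point, how far have the neighbouring bonds moved by then, and does either end of the breaking bond take up charge?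

The length comes before anything else. The optimised structures show C6-C9 measuring 1.57 Å at the reactant end of the path and C6-C9 measuring 2.09 Å at the transition state. A distance alone leaves open how much of the bond has gone. At that geometry the calculation finds a C6-C9 bond order of 0.41, and C6-C9 has made 56% of its change in bond order.

What of the bonds around it? The transition state holds a C6-C1 bond order of 1.37, a C7-C9 bond order of 1.29 and a C1-C7 bond order of 1.36.

Now the charge question, asked of each end in turn. The calculation starts from C6 with a charge of 0.35 e at the reactant end of the path and arrives at C6 with a charge of 0.35 e at the transition state. The other end of the bond has C9 with a charge of 0.05 e at the reactant end of the path, and then C9 with a charge of -0.01 e at the transition state.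

Where between reactant and product does this saddle point lie? This is a central transition state. And how many stages does the path have? The path runs in one stage.

Only with the structure settled is an energy worth asking for. Here the level is ωB97M-V/def2-TZVP//B3LYP-D3(BJ)/def2-SVP in the gas phase and the energies are given in electronic energy, unless something else is named; a barrier is counted from the minimum at the reactant end of the path. How high is the climb? The calculation gives a barrier of 25.0 kcal/mol at ωB97M-V/def2-TZVP//B3LYP-D3(BJ)/def2-SVP in the gas phase, in electronic energy, above the minimum at the reactant end of the path. And where does the step end? It ends with a 1.3 kcal/mol reaction energy at ωB97M-V/def2-TZVP//B3LYP-D3(BJ)/def2-SVP in the gas phase, in electronic energy, between the minima at the two ends of the path.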